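`C[C:2]#[C:4]C.CC(=O)OC[S:5][OH:9]>>CC(=O)OC[S@:5](/[C:4](C)=[CH:2]/C)=[O:9]`

`C[C:2]#[C:4]C.Fc1c(F)c(F)c([S:5][OH:9])c(F)c1F>>C/[CH:2]=[C:4](\C)[S@:5](c1c(F)c(F)c(F)c(F)c1F)=[O:9]`

The two reactions drawn here belong to one class: read from left to right, each is a syn addition of a sulfenic acid to an alkyne over five centres, giving the vinyl sulfoxide.

The single change between the two structures is the group on S5: the acetoxymethyl member carries an acetoxymethyl group there, the pentafluorophenyl member a pentafluorophenyl group. The alkyne in both is a four-carbon chain whose inner atoms, C2 and C4, are joined by a triple bond, each bearing one methyl group. The other partner is a sulfenic acid, in which S5 is bonded to the varied group and to O9, and O9 carries H9. In the acetoxymethyl member, a methylene carbon links S5 to the oxygen of an acetate ester. In the pentafluorophenyl member, S5 is bonded directly to a carbon of a benzene ring whose remaining five ring carbons each carry a fluorine atom. The bond changes are the same in both reactions: C4-S5 forms, C2-H9 forms and O9-H9 breaks, while C2-C4 drops to a double bond. S5 and O9 stay joined, by a single bond in the acid and a double bond in the product. The varied group sits directly on S5, an atom that gains a bond. The products are vinyl sulfoxides: S5 bears O9, the varied group and C4, which also holds a methyl group, while C2 holds the former H9 and the remaining methyl group. H9 and S5 stand on the same side of C2-C4.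

For either member a barrier is the height above the separated molecules; the geometries come from B3LYP-D3(BJ)/def2-SVP for both kinds of energy, the harmonic frequencies from the same level; the numbers compared are barriers at B3LYP-D3(BJ)/def2-SVP in the gas phase; no lower barrier is named where the two lie within 1.0 kcal/mol; a zero-point-corrected energy holds the electronic energy and the zero-point energy of the harmonic vibrations. The acetoxymethyl member's barrier stands at 16.0 kcal/mol and the pentafluorophenyl member's at 12.9 kcal/mol in electronic energy: the two lie 3.1 kcal/mol apart, and the pentafluorophenyl member has the lower barrier. For the acetoxymethyl member the barrier in the zero-point-corrected energy is 14.3 kcal/mol, for the pentafluorophenyl member it is 11.2 kcal/mol, a gap of 3.1 kcal/mol with the pentafluorophenyl member as the lower. The acetoxymethyl member's barrier moves by -1.7 kcal/mol from electronic energy to the zero-point-corrected energy, the pentafluorophenyl member's by -1.7 kcal/mol; the gap, the pentafluorophenyl member's barrier less the acetoxymethyl member's, stays at -3.1 kcal/mol: unchanged to the tenth. Across 208 counted pairs of 166 reactions in this class, the same change of the kind of energy moves a barrier by 1.3 kcal/mol in the median and a pair's gap by 0.2 kcal/mol, sizes without sign; eight of ten gaps move by 0.4 kcal/mol or less; the order that is called in electronic energy, in 96 pairs, stands in the zero-point-corrected energy in 91, is turned round in none and is too close to call in 5; this pair is one of those counted. For a further pair of this class, the gap in electronic energy stands for the gap in the zero-point-corrected energy, give or take 0.4 kcal/mol in eight cases of ten; the barriers themselves move at least twice as far: 1.3 kcal/mol in the median against 0.2 kcal/mol; how true the harmonic treatment is lies outside these numbers. This pair's own move of the gap, 0.0 kcal/mol, lies within the 0.4 kcal/mol that covers eight cases of ten; the pair's order holds: the pentafluorophenyl member has the lower barrier in electronic energy and in the zero-point-corrected energy.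

How often such an estimate holds was counted on some computed cases of the class; for further cases it may hold less often.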